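The bonds to make and break carry their labels in this reaction: `C[C:7](=O)[O:9]/[CH:8]=[CH:4]\[CH:1]=[N:6]\c1cccc(Cl)c1>>C[C:7](=O)[N:6](c1cccc(Cl)c1)/[CH:1]=[CH:4]\[CH:8]=[O:9]`.

The step drawn here, read from left to right, is a 1,5-shift of an acyl group from oxygen to nitrogen.

The bond to make is N6-C7 and the bond to break is O9-C7, and both end at the acetyl carbon C7. Reactant and product hold the same atoms, so one molecule goes in and one comes out. In the reactant, C7 bears a methyl group and a carbonyl oxygen, and its third partner is O9. That oxygen is the ester oxygen of an enol acetate: it is bonded to C8, and C8 is doubly bonded to C4. C4 is singly bonded to C1, and C1 is doubly bonded to N6, and that end of the chain is an imine. N6 bears a chlorophenyl ring, with the chlorine meta to the nitrogen, and it has no bond to C7 in the reactant. C8, C4 and C1 each bear one hydrogen and no other substituent. As drawn, O9 and C1 stand cis across the C4-C8 double bond, and the aryl group stands trans to C4 across the N6-C1 double bond. A chain of five atoms, O9, C8, C4, C1 and N6, links the two atoms that share the acetyl group between them. Neither structure carries a formal charge.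

N6-C7 forms and O9-C7 breaks. Four bonds of the chain change order: C1-C4 rises to a double bond, C8-O9 rises to a double bond, N6-C1 drops to a single bond and C4-C8 drops to a single bond.

The product is an amide and an aldehyde in one chain: N6 now bears the acetyl group, the chlorophenyl ring and C1, and C8 now bears a carbonyl oxygen, O9, with N6 and C8 cis across the new C1-C4 double bond.

B3LYP-D3(BJ)/def2-SVP for energies, geometries and harmonic frequencies alike, an ideal gas at 298.15 K and 1 atm; in this class one molecule passes through the saddle point, and barriers count from the reactant at its lowest located minimum. The Gibbs free energy of activation is the electronic barrier plus the changes in zero-point energy and thermal enthalpy, plus the entropy term, which is minus the temperature times the change in entropy. The barrier goes from 13.4 kcal/mol in electronic energy to 15.6 kcal/mol in free energy: by +2.2 kcal/mol. One molecule keeps its translation and nearly all its rotation: the entropy term alone comes to +3.2 kcal/mol. In the 96 reactions counted for this class the median correction is +2.0 kcal/mol, four in five from +1.2 kcal/mol to +2.5 kcal/mol; here it lies inside that range. A margin of 0.8 kcal/mol around the electronic barrier plus 2.0 kcal/mol took in at least four in five of these reactions: keep it for a further reaction. Here: 15.4 kcal/mol by the sum, 15.6 kcal/mol by the calculation: 0.2 kcal/mol apart, inside the margin.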